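`C[C:4](=[O:6])[N:7](c1cccnc1)[SiH3:5]>>C/[C:4]([O:6][SiH3:5])=[N:7]\c1cccnc1`

`CC[N:7]([SiH3:5])[C:4](C)=[O:6]>>CC/[N:7]=[C:4](\C)[O:6][SiH3:5]`

The pair shown is made of two reactions of a single class: from left to right as drawn, a 1,3-shift of a silyl group from nitrogen to oxygen each time.

Same core in both reactions: an acetyl unit, C4 carrying a methyl group and doubly bonded to O6, joined through C4 to N7, with N7 holding the silyl silicon, Si5. That is the left-hand side of the 3-pyridyl member and of the ethyl member alike, each a single neutral molecule. The right-hand side is again one neutral molecule in each case. Bond changes, told once for both: Si5-O6 is a new bond on the right, and Si5-N7 is lost. C4-O6 drops to a single bond, and N7-C4 rises to a double bond. N7 has one further substituent, and that is the one group that differs between the members. In the 3-pyridyl member it is a pyridine ring, bound to N7 through a ring carbon, with one ring carbon between that carbon and the ring nitrogen. In the ethyl member it is an ethyl group, bound to N7 through its methylene carbon. So the changed group stands directly on an atom whose bonds change. On the left-hand side it shares N7 with Si5 and C4; on the right-hand side it shares N7 with C4 alone.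

Reaction energies are ranked with their signs, the more negative being the lower, and not ranked at 1.0 kcal/mol or less apart; reactants and products keep the structures optimised at B3LYP-D3(BJ)/def2-SVP, where their harmonic frequencies are computed as well; either member's reaction energy is a difference between the reactant and the product, each at its lowest located minimum: right-hand side less left-hand side; the four reaction energies are computed at B3LYP-D3(BJ)/def2-SVP for the gas phase; zero-point correction means adding, for each molecule, the energy that its harmonic vibrations keep at absolute zero.

For the reaction energy in electronic energy the calculation returns 2.1 kcal/mol for the 3-pyridyl member and 5.8 kcal/mol for the ethyl member: the 3-pyridyl member is lower in reaction energy by 3.7 kcal/mol.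

The 3-pyridyl member's reaction energy in the zero-point-corrected energy amounts to 2.2 kcal/mol, the ethyl member's to 5.5 kcal/mol, so that the 3-pyridyl member lies 3.3 kcal/mol lower.

The difference, the ethyl member's reaction energy less the 3-pyridyl member's, is what a formal exchange would cost or give: the ethyl member's reaction forwards together with the 3-pyridyl member's backwards.

Between electronic energy and the zero-point-corrected energy the shifts in reaction energy are +0.1 kcal/mol for the 3-pyridyl member, -0.3 kcal/mol for the ethyl member; the difference between the two changes by 0.4 kcal/mol, from +3.7 kcal/mol to +3.3 kcal/mol.

From 160 reactions of this class 216 pairs were formed and counted: one reaction energy shifts by 0.4 kcal/mol and a pair's difference by 0.2 kcal/mol (median sizes); in eight pairs out of ten the difference changes by 0.3 kcal/mol at most; a lower member can be named in electronic energy in 95 pairs: in the zero-point-corrected energy the same member is lower in 87, the other in none, and the call is too close in 8; this pair is part of that count.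

For one more pair from the class, carry the difference in electronic energy over unchanged; eight times out of ten the difference in the zero-point-corrected energy lies within 0.3 kcal/mol of that; of the 95 ranked pairs the ranking survives in 87; single reaction energies are shifted at least twice as much, 0.4 kcal/mol against 0.2 kcal/mol in the median; the counts compare one setting with the other and give no verdict on the harmonic treatment.

This pair's own difference changes by 0.4 kcal/mol between the two settings, outside the rule's 0.3 kcal/mol; and the 3-pyridyl member keeps the lower reaction energy from electronic energy to the zero-point-corrected energy.

How often such an estimate holds was counted on some computed cases of the class; for further cases it may hold less often.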